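The forecaster pictured a ring falling apart in a single event on seeing `O=[S@:6]1[CH2:1][C:8](c2ccc(Cl)cc2)=[CH:5][CH2:7][O:4]1>>O=[S:6]=[O:4].Clc1ccc([C:8](=[CH2:1])[CH:5]=[CH2:7])cc1`.

As drawn, from left to right, this step is a retro-hetero-Diels-Alder loss of sulfur dioxide from a sultine to a diene.

What does the drawing itself settle? The ring holds six atoms: S6, C1, C8, C5, C7 and O4. C1-S6 and C7-O4 break. C8-C5 drops to a single bond, and C1-C8, C5-C7 and O4-S6 each rise to a double bond. The chlorophenyl group sits on C8.

How high should the climb be? The forecaster expected the chlorophenyl group to help. It reasoned that the forming diene would conjugate with the aryl ring and that this should ease the way to the transition state. The remote chlorine should matter little. The forecaster thought the ring fragile because the carbon-sulfur bond should be long and weak. Release of a very stable small molecule and a conjugated diene should add a driving force. The forecaster inferred a value for the barrier from these points.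

How long should the two breaking bonds be at the transition state? The forecaster reasoned that the carbon-sulfur bond would start long and stretch further. It expected the carbon-oxygen bond to start shorter and stiffer. The forecaster guessed a separate length for each of the two.

What should the transition state look like? The forecaster reasoned that both bonds should be strongly stretched while the diene should still lack full conjugation. The forecaster concluded that the transition state would be central.

Now the energies. The level is ωB97M-V/def2-TZVP//B3LYP-D3(BJ)/def2-SVP in the gas phase and the energies are given in electronic energy, unless something else is named; a barrier is counted from the reactant at its lowest located minimum. For the two sides of the equation, the calculation has a reaction energy in electronic energy between the separate, relaxed molecules of the two sides at ωB97M-V/def2-TZVP//B3LYP-D3(BJ)/def2-SVP in the gas phase that comes to 9.8 kcal/mol. The climb itself comes out as a barrier of 25.4 kcal/mol in electronic energy above the reactant at its lowest located minimum at ωB97M-V/def2-TZVP//B3LYP-D3(BJ)/def2-SVP in the gas phase. The blind forecast of 25.0 kcal/mol for the barrier in electronic energy above the reactant at its lowest located minimum at ωB97M-V/def2-TZVP//B3LYP-D3(BJ)/def2-SVP in the gas phase came out 0.4 kcal/mol too low, which counts as a hit.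

Next comes the carbon-sulfur bond. The path opens with a C1-S6 distance of 1.89 Å at the reactant end of the path and comes to a C1-S6 distance of 2.26 Å at the transition state. The forecast of 2.35 Å for C1-S6 came out 0.09 Å too long, which counts as a hit.

The carbon-oxygen bond is the other one to settle. The optimised structures give a C7-O4 distance of 1.45 Å at the reactant end of the path and a C7-O4 distance of 2.00 Å at the transition state. The forecast of 2.05 Å for C7-O4 came out 0.05 Å too long, which counts as a hit.

What remains is the look of the transition state. Bond orders are Wiberg bond orders in the IAO basis and charges are IAO charges, at B3LYP-D3(BJ)/def2-SVP. The three bonds that end up double show a bond order of 1.35 for C1-C8 at the transition state, a bond order of 1.44 for C5-C7 and a bond order of 1.12 for O4-S6. The remaining ring bond comes with a bond order of 1.38 for C8-C5. For the two breaking bonds, the bond order of C7-O4 at the transition state, 0.37, is smaller than that of C1-S6, 0.44. How far have those two come? C1-S6 has made 49% of its change in bond order at the transition state, and C7-O4 has made 59% of its change in bond order. On average the two breaking bonds stand at 54% of their change in bond order. The blind forecast that the transition state would be central holds: this is a central transition state.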